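`Cl[C:3]1=[CH:9][CH:4]=[CH:2]C1.CC(=O)OC[CH:5]=[O:7]`

Start with what sits on the atoms that react. In the aldehyde `CC(=O)OC[CH:5]=[O:7]` the carbonyl carbon C5 carries a hydrogen and the acetoxymethyl group, and O7 is the carbonyl oxygen. The diene lies in a five-membered ring. C2 and C3 are its two outer carbons, and a ring methylene joins them. C2 carries a hydrogen, while C3 carries the group that changes from member to member. C4 and C9 are the inner carbons, each with its hydrogen.

The chloro member shows the whole change as drawn: `Cl[C:3]1=[CH:9][CH:4]=[CH:2]C1.CC(=O)OC[CH:5]=[O:7]>>CC(=O)OC[C@@H:5]1[C@H:2]2C[C@:3](Cl)([CH:9]=[CH:4]2)[O:7]1`. Two bonds form, C2-C5 and C3-O7. C5-O7 drops to a single bond. C2-C4 and C9-C3 drop to single bonds, and C4-C9 rises to a double bond. The ring methylene stays behind as a one-carbon bridge between C2 and C3. In the product C3 is bonded to O7, C9, that methylene and the group it carried from the start. At the transition state the reacting atoms form a ring of six atoms in every member.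

The aldehyde does not change across the series, and the diene changes at one place. The group on C3 is chloro in `Cl[C:3]1=[CH:9][CH:4]=[CH:2]C1`, methoxy in `CO[C:3]1=[CH:9][CH:4]=[CH:2]C1`, ethyl in `CC[C:3]1=[CH:9][CH:4]=[CH:2]C1`, methoxycarbonyl in `COC(=O)[C:3]1=[CH:9][CH:4]=[CH:2]C1` and methyl in `C[C:3]1=[CH:9][CH:4]=[CH:2]C1`. Sorted by the atom attached to C3, they make three sets: carbon in the ethyl, methyl and methoxycarbonyl members, oxygen in the methoxy member, chlorine in the chloro member. Ethyl and methyl attach through a saturated carbon, methoxycarbonyl through a carbonyl carbon. Each group stands directly on the carbon that bonds to O7.

The forecaster reasoned that the aldehyde would be the electron-poor partner and that any group feeding electrons into the diene should ease the addition. It expected positive charge to build on C3 at the saddle point. The methoxy group should feed the diene through its lone pairs and steady that charge, so the forecaster expected the lowest barrier there. Methyl and ethyl should donate weakly, and the forecaster judged that methyl would sit just below ethyl, since ethyl would stand more in the way of the oxygen arriving at C3. The chloro group should pull electrons out of the diene and work against the charge on C3, so the forecaster expected that member above methyl and ethyl. The forecaster expected the highest barrier for the methoxycarbonyl member, with a strong acceptor on the very carbon that would need to bear positive charge.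

Unless the sentence names something else, read every energy as electronic energy at ωB97M-V/def2-TZVP on geometries from B3LYP-D3(BJ)/def2-SVP in the gas phase and every barrier as measured from the separated molecules. The blind forecast that the barriers would rise in the order the methoxy member, the methyl member, the ethyl member, the chloro member and the methoxycarbonyl member holds as far as the calculation tells them apart: in rising order of the barrier in electronic energy above the separated molecules at ωB97M-V/def2-TZVP//B3LYP-D3(BJ)/def2-SVP in the gas phase: the methoxy member, 11.1 kcal/mol; the ethyl member, 14.8 kcal/mol, and the methyl member, 14.9 kcal/mol, about the same; the chloro member, 17.3 kcal/mol; the methoxycarbonyl member, 20.5 kcal/mol. Across the five members the calculation finds a range of 9.4 kcal/mol between the lowest and the highest value of the barrier in electronic energy above the separated molecules at ωB97M-V/def2-TZVP//B3LYP-D3(BJ)/def2-SVP in the gas phase in the series.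

The group sits on C3, and the next thing to ask about is the charge that atom carries. By bond order is meant the Wiberg bond order in the IAO basis, by charge the IAO charge, at B3LYP-D3(BJ)/def2-SVP. In rising order of the charge on C3 at the transition state: the methoxycarbonyl member, 0.09 e, and the chloro member, 0.11 e, about the same; the ethyl member, 0.16 e, and the methyl member, 0.16 e, about the same; the methoxy member, 0.33 e. Does the charge on C3 at the transition state go along with the barrier here?

Among the five members, in every pair that differs in both, the lower barrier in electronic energy above the separated molecules at ωB97M-V/def2-TZVP//B3LYP-D3(BJ)/def2-SVP in the gas phase goes with the more positive charge on C3 at the transition state; in one further pair the barrier differs though that charge does not.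

Next comes O7, the atom arriving at C3. In rising order of the charge on O7 at the transition state: the methoxy member, -0.54 e; the ethyl member, -0.50 e, and the methyl member, -0.50 e, and the chloro member, -0.49 e, and the methoxycarbonyl member, -0.48 e, about the same.

Now the distance C3-O7 at the saddle point. In rising order of the length of C3-O7 at the transition state: the methoxycarbonyl member, 2.11 Å, and the methyl member, 2.12 Å, and the ethyl member, 2.13 Å, and the chloro member, 2.14 Å, about the same; the methoxy member, 2.23 Å. For the carbon-carbon bond, the optimised structures have C2-C5 measuring 1.93 Å at the transition state of the methoxy member, C2-C5 measuring 1.94 Å at the transition state of the chloro member and C2-C5 measuring 1.92 Å at the transition state of the methoxycarbonyl member. The two remaining members have C2-C5 measuring 1.95 Å at the transition state of the methyl member and C2-C5 measuring 1.96 Å at the transition state of the ethyl member. Two members deserve a closer look. At the transition state of the methoxy member, C2-C5 is further along than C3-O7, and the transition state of the methoxy member is early. At the transition state of the methoxycarbonyl member, C2-C5 is further along than C3-O7, and the transition state of the methoxycarbonyl member is central.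

There remains the energy between the two sides of the equation, products against starting molecules. Closing both new bonds comes with a reaction energy of -15.2 kcal/mol in electronic energy between the separate, relaxed molecules of the two sides at ωB97M-V/def2-TZVP//B3LYP-D3(BJ)/def2-SVP in the gas phase for the chloro member. Beside it stands a reaction energy of -15.7 kcal/mol in electronic energy between the separate, relaxed molecules of the two sides at ωB97M-V/def2-TZVP//B3LYP-D3(BJ)/def2-SVP in the gas phase for the methoxy member. The computed values go on with a reaction energy of -16.3 kcal/mol in electronic energy between the separate, relaxed molecules of the two sides at ωB97M-V/def2-TZVP//B3LYP-D3(BJ)/def2-SVP in the gas phase for the ethyl member. Next to that comes a reaction energy of -16.3 kcal/mol in electronic energy between the separate, relaxed molecules of the two sides at ωB97M-V/def2-TZVP//B3LYP-D3(BJ)/def2-SVP in the gas phase for the methyl member. Then there is a reaction energy of -9.2 kcal/mol in electronic energy between the separate, relaxed molecules of the two sides at ωB97M-V/def2-TZVP//B3LYP-D3(BJ)/def2-SVP in the gas phase for the methoxycarbonyl member. Does the reaction energy go along with the barrier here?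

Among the five members, in every pair that differs in both, the lower barrier in electronic energy above the separated molecules at ωB97M-V/def2-TZVP//B3LYP-D3(BJ)/def2-SVP in the gas phase goes with the lower reaction energy between the separate, relaxed molecules of the two sides; in three further pairs the barrier differs though the reaction energy does not.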